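The forecaster saw the drawn structures, the labelled atoms, the list of bonds that change, the level and the medium. It saw no number of the calculation: no energy, no length, no bond order. The reactant is `[CH:3]#[C:6][C@H:7]([O:5][S:9]C)c1c(F)c(F)c(F)c(F)c1F` and the product is `C[S@:9](=[O:5])[CH:3]=[C:6]=[CH:7]c1c(F)c(F)c(F)c(F)c1F`. In the reactant, C7 carries one hydrogen, the pentafluorophenyl ring, the oxygen O5 and the alkyne carbon C6. O5 is bonded to S9, and S9 carries a methyl group. C3 is the terminal alkyne carbon. In the product, S9 is bonded to the methyl group, to O5 and to C3, and the chain C3, C6, C7 is an allene. On paper, C3-S9 forms and C7-O5 breaks, while C6-C7 and O5-S9 each gain double-bond character and C3-C6 drops from a triple to a double bond.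

As drawn, from left to right, this step is a [2,3]-sigmatropic rearrangement of a propargylic sulfenate to an allenyl sulfoxide.

From the structures one would expect a single cyclic event over the five atoms S9, O5, C7, C6 and C3. The forecaster reasoned that the stable sulfur-oxygen double bond should drive the shift. The forecaster argued that the pentafluorophenyl group should withdraw electron density from C7 and disfavour positive character there as oxygen departs. That group was thought to raise the barrier a little. The forecaster reasoned that the size of sulfur and the bent alkyne would keep the forming C3-S9 bond long. The breaking C7-O5 bond should be stretched past its normal length and should still be clearly interacting. The forecaster judged that the saddle point would be central, balanced between bond breaking and bond making. The forecaster guessed one figure for the barrier and one length for each of these two bonds.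

Start with the new bond to sulfur. The optimised saddle point has C3-S9 at 2.62 Å at the transition state, and the product end of the route has C3-S9 at 1.86 Å at the product end of the path. The blind forecast of 2.35 Å for C3-S9 at the transition state is 0.27 Å shorter than the calculated value.

Across the ring sits the bond that is being lost. The calculation takes it from C7-O5 at 1.43 Å at the reactant end of the path to C7-O5 at 1.93 Å at the transition state. The forecast of 2.00 Å for C7-O5 is 0.07 Å longer than the calculated value and counts as a hit.

Bond orders come next, and by bond order is meant the Wiberg bond order in the IAO basis, by charge the IAO charge, at B3LYP-D3(BJ)/def2-SVP. The two bonds at the ends of the shift show a bond order of 0.22 for C3-S9 at the transition state and a bond order of 0.45 for C7-O5. The other three bonds of the ring show a bond order of 1.30 for C6-C7, a bond order of 1.13 for O5-S9 and a bond order of 2.55 for C3-C6.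

The charges on the sulfur-oxygen link are worth a look as well. Sulfur carries 0.33 e on S9 at the reactant end of the path, then 0.61 e on S9 at the transition state. Oxygen carries -0.50 e on O5 at the reactant end of the path, then -0.64 e on O5 at the transition state.

How far along is the saddle point? C3-S9 stands at 28% of its change in bond order, and C7-O5 stands at 53% of its change in bond order. At the transition state, C3-S9 is less advanced than C7-O5. On average the two forming and breaking bonds stand at 40% of their change in bond order at the transition state. The blind forecast that the transition state would be central holds: the saddle point is central. Along the route, the path runs in one stage.

For the energies that now come, the level is ωB97X-D/def2-SVP//B3LYP-D3(BJ)/def2-SVP in the gas phase and the energies are given in electronic energy, unless something else is named; a barrier is counted from the reactant at its lowest located minimum. The step as a whole has a reaction energy of 2.8 kcal/mol in electronic energy between the separate, relaxed molecules of the two sides at ωB97X-D/def2-SVP//B3LYP-D3(BJ)/def2-SVP in the gas phase.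

A continuum solvent is the next question. Going from the gas phase to the SMD (solvation model based on density) continuum model of acetonitrile at B3LYP-D3(BJ)/def2-SVP, in electronic energy, moves the barrier, counted from the reactant at its lowest located minimum, by 0.0 kcal/mol, which counts as about the same. In the same way, going from the gas phase to the SMD (solvation model based on density) continuum model of toluene at B3LYP-D3(BJ)/def2-SVP, in electronic energy, moves the barrier, counted from the reactant at its lowest located minimum, by 0.1 kcal/mol, which counts as about the same.

That leaves the height of the climb, level by level. On the geometries optimised at B3LYP-D3(BJ)/def2-SVP, the saddle point's and those of the minima on both sides, the barrier in electronic energy above the reactant at its lowest located minimum in the gas phase comes to 15.7 kcal/mol at B3LYP-D3(BJ)/def2-SVP, 22.3 kcal/mol at M06-2X/def2-TZVP, 21.3 kcal/mol at ωB97M-V/def2-TZVP, 20.2 kcal/mol at ωB97X-D/def2-TZVP and 24.1 kcal/mol at ωB97X-D/def2-SVP. The blind forecast of 17.0 kcal/mol for the barrier in electronic energy above the reactant at its lowest located minimum at ωB97X-D/def2-SVP//B3LYP-D3(BJ)/def2-SVP in the gas phase lies 7.1 kcal/mol under the calculated value. A basis as small as def2-SVP describes oxidised sulfur poorly. This step's reaction energy is better taken from ωB97M-V/def2-TZVP, which on the same geometries gives -7.5 kcal/mol. In electronic energy the step is therefore downhill, not uphill.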